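`O=[N+]([O-])[C@H]1C[C@H:8]2[C:3](=O)[O:7][C@@H:4]1[CH:5]=[CH:9]2`

Let us start with what the drawing hands us. C3 is a carbonyl carbon, bonded to C8 on one side and through the ring oxygen O7 to C4 on the other, so we are looking at a lactone bridge. The nitro group stands on the carbon next to C4, and a methylene group sits next to C8. The double bond between C5 and C9 spans C4 and C8.

We write the step out: `O=[N+]([O-])[C@H]1C[C@H:8]2[C:3](=O)[O:7][C@@H:4]1[CH:5]=[CH:9]2>>O=[C:3]=[O:7].O=[N+]([O-])[C@H]1C[CH:8]=[CH:9][CH:5]=[CH:4]1`.

The step drawn here, read from left to right, is a retro-Diels-Alder loss of carbon dioxide from the bicyclic adduct of a 2-pyrone and an alkene.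

Reading the two sides against each other, C8-C3 breaks and C4-O7 breaks. C8-C9 rises to a double bond, C5-C4 rises to a double bond, and C9-C5 drops to a single bond. O7-C3 gains double-bond character. The carbonyl carbon and its ring oxygen leave as carbon dioxide, and a six-membered carbon ring stays behind with the nitro group on it.

How high should this climb be? The forecaster reasoned that both bonds would break in a single event with no intermediate. The forecaster judged that opening the bicyclic skeleton would make the climb easier than in an open-chain case. The forecaster expected the two strong double bonds of carbon dioxide and the conjugated diene to make the step release energy.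

To talk numbers we need common ground: the setting, unless another is named: electronic energy, ωB97M-V/def2-TZVP//B3LYP-D3(BJ)/def2-SVP, the gas phase, with a barrier measured from the reactant at its lowest located minimum. The calculation finds a barrier of 39.4 kcal/mol above the reactant at its lowest located minimum, in electronic energy at ωB97M-V/def2-TZVP//B3LYP-D3(BJ)/def2-SVP in the gas phase. On the height of that climb, the blind forecast of 32.0 kcal/mol for the barrier in electronic energy above the reactant at its lowest located minimum at ωB97M-V/def2-TZVP//B3LYP-D3(BJ)/def2-SVP in the gas phase turned out 7.4 kcal/mol too low.

Now we walk through the kinds of energy at this same saddle point. Zero-point energy enters and we stand at a barrier of 36.9 kcal/mol above the reactant at its lowest located minimum, in electronic energy with zero-point energy at ωB97M-V/def2-TZVP//B3LYP-D3(BJ)/def2-SVP in the gas phase.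

The enthalpy of activation is the heat content of the saddle point minus that of the reactant, with zero-point and thermal energy included in both.

Next comes a barrier of 37.2 kcal/mol above the reactant at its lowest located minimum, in enthalpy at ωB97M-V/def2-TZVP//B3LYP-D3(BJ)/def2-SVP in the gas phase. The ladder continues with a barrier of 36.7 kcal/mol above the reactant at its lowest located minimum, in free energy (harmonic, 1 atm) at ωB97M-V/def2-TZVP//B3LYP-D3(BJ)/def2-SVP in the gas phase. With the standard state changed we have a barrier of 36.7 kcal/mol above the reactant at its lowest located minimum, in free energy (harmonic, 1 M) at ωB97M-V/def2-TZVP//B3LYP-D3(BJ)/def2-SVP in the gas phase. The low modes get their own treatment in a barrier of 36.6 kcal/mol above the reactant at its lowest located minimum, in free energy (low modes after Grimme, 1 atm) at ωB97M-V/def2-TZVP//B3LYP-D3(BJ)/def2-SVP in the gas phase. Its partner for the other standard state is a barrier of 36.6 kcal/mol above the reactant at its lowest located minimum, in free energy (low modes after Grimme, 1 M) at ωB97M-V/def2-TZVP//B3LYP-D3(BJ)/def2-SVP in the gas phase.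

Where does the count begin? The path has a starting point of its own, and from there we get a barrier of 39.4 kcal/mol above the minimum at the reactant end of the path, in electronic energy at ωB97M-V/def2-TZVP//B3LYP-D3(BJ)/def2-SVP in the gas phase.

Now to where the step leads. The step has a reaction energy that comes to -8.1 kcal/mol between the minima at the two ends of the path, in electronic energy at ωB97M-V/def2-TZVP//B3LYP-D3(BJ)/def2-SVP in the gas phase. We also have a reaction energy that comes to -11.8 kcal/mol between the minima at the two ends of the path, in electronic energy at B3LYP-D3(BJ)/def2-SVP in the gas phase. We further note a reaction energy that comes to -4.3 kcal/mol between the separate, relaxed molecules of the two sides, in electronic energy at ωB97M-V/def2-TZVP//B3LYP-D3(BJ)/def2-SVP in the gas phase. The blind forecast of -14.0 kcal/mol for the reaction energy in electronic energy between the separate, relaxed molecules of the two sides at ωB97M-V/def2-TZVP//B3LYP-D3(BJ)/def2-SVP in the gas phase turned out 9.7 kcal/mol too low.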